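Which bonds have to be made and broken in `FC(F)(F)[CH:10]=[CH2:8].C1CC1[C:4](=[O:2])[O:9][OH:3]>>FC(F)(F)[C@@H:10]1[CH2:8][O:3]1.C1CC1[C:4]([OH:2])=[O:9]`? C8-O3 and C10-O3 form, H3-O2 forms, and O3-H3 and O3-O9 break. Now read the drawing atom by atom. O3 is the end oxygen of the peroxy chain: it carries H3 and is joined through O9 to C4. On the right-hand side O3 is bonded to C8 and C10, so a three-membered ring closes, and the former H3 sits on O2. C10 carries the trifluoromethyl group, C8 is the methylene end, and C4 carries the cyclopropyl ring. C8-C10 drops to a single bond, O9-C4 rises to a double bond, and C4-O2 drops to a single bond. As drawn, from left to right, this step is an epoxidation of an alkene by a peracid (the Prilezhaev reaction).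

A class name carries no energy. What has to be known? How high does the saddle point lie above the two separated molecules, and how much does the whole step release? And what becomes of those two numbers when the level is changed? The saddle point and the minima on both sides were optimised at B3LYP-D3(BJ)/def2-SVP, and every other level below is a single point on those structures. Here the level is B3LYP-D3(BJ)/def2-SVP in the gas phase, energies are told in electronic energy and a barrier is measured from the separated molecules, save where something else is named.

The calculation yields a barrier of 18.5 kcal/mol at B3LYP-D3(BJ)/def2-SVP in the gas phase, in electronic energy, above the separated molecules. The whole step comes out with a reaction energy of -46.5 kcal/mol at B3LYP-D3(BJ)/def2-SVP in the gas phase, in electronic energy, between the separate, relaxed molecules of the two sides.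

Both figures belong to one level, so a sceptic asks for another. What does PBE0-D3(BJ)/def2-TZVP make of these structures? Its single point brings a barrier of 23.9 kcal/mol at PBE0-D3(BJ)/def2-TZVP//B3LYP-D3(BJ)/def2-SVP in the gas phase, in electronic energy, above the separated molecules. For the whole step it returns a reaction energy of -49.2 kcal/mol at PBE0-D3(BJ)/def2-TZVP//B3LYP-D3(BJ)/def2-SVP in the gas phase, in electronic energy, between the separate, relaxed molecules of the two sides. How large is the shift in the barrier? From B3LYP-D3(BJ)/def2-SVP to PBE0-D3(BJ)/def2-TZVP//B3LYP-D3(BJ)/def2-SVP the barrier, counted from the separated molecules, rises by 5.4 kcal/mol; both barriers are in electronic energy in the gas phase.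

The next name to test is ωB97X-D/def2-TZVP. Here the saddle point stands at a barrier of 30.8 kcal/mol at ωB97X-D/def2-TZVP//B3LYP-D3(BJ)/def2-SVP in the gas phase, in electronic energy, above the separated molecules. The two sides of the step are separated by a reaction energy of -49.2 kcal/mol at ωB97X-D/def2-TZVP//B3LYP-D3(BJ)/def2-SVP in the gas phase, in electronic energy, between the separate, relaxed molecules of the two sides. And the shift? From B3LYP-D3(BJ)/def2-SVP to ωB97X-D/def2-TZVP//B3LYP-D3(BJ)/def2-SVP the barrier, counted from the separated molecules, rises by 12.3 kcal/mol; both barriers are in electronic energy in the gas phase.

What of ωB97M-V/def2-TZVP, on those structures again? A single point there delivers a barrier of 30.8 kcal/mol at ωB97M-V/def2-TZVP//B3LYP-D3(BJ)/def2-SVP in the gas phase, in electronic energy, above the separated molecules. The step as a whole carries a reaction energy of -47.9 kcal/mol at ωB97M-V/def2-TZVP//B3LYP-D3(BJ)/def2-SVP in the gas phase, in electronic energy, between the separate, relaxed molecules of the two sides. Once more the shift has to be asked for. From B3LYP-D3(BJ)/def2-SVP to ωB97M-V/def2-TZVP//B3LYP-D3(BJ)/def2-SVP the barrier, counted from the separated molecules, rises by 12.3 kcal/mol; both barriers are in electronic energy in the gas phase.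

One name remains, M06-2X/6-311+G(d,p), and it needs the same three questions. Its single point brings a barrier of 32.8 kcal/mol at M06-2X/6-311+G(d,p)//B3LYP-D3(BJ)/def2-SVP in the gas phase, in electronic energy, above the separated molecules. For the whole step the calculation returns a reaction energy of -53.0 kcal/mol at M06-2X/6-311+G(d,p)//B3LYP-D3(BJ)/def2-SVP in the gas phase, in electronic energy, between the separate, relaxed molecules of the two sides. What is left is the shift. From B3LYP-D3(BJ)/def2-SVP to M06-2X/6-311+G(d,p)//B3LYP-D3(BJ)/def2-SVP the barrier, counted from the separated molecules, rises by 14.3 kcal/mol; both barriers are in electronic energy in the gas phase.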